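Which bonds change in `CO[C:1](C)=[C:2]=O.C1CC1[CH:8]=[O:9]>>CO[C@:1]1(C)[C:2](=O)[O:9][C@@H:8]1C1CC1`, and how high is the barrier of this step?

C1 of the ketene carries a methoxy group and a methyl group, and a double bond joins it to C2. C2 has no substituent of its own: its second double bond goes to an unlabelled oxygen, which stays on C2 in the product. The other reactant is cyclopropanecarbaldehyde. Its C8 carries a hydrogen and the cyclopropyl group, and its double bond goes to O9. No structure in the reaction bears a formal charge.

Now compare the two sides of the arrow. In the product C1 is bonded to C8, and C2 is bonded to O9. The ring of the drawn product has four members, three carbons and one oxygen, and one of its carbons is a carbonyl carbon, so the product is a beta-lactone. Counted round, the ring runs C1, C2, O9, C8 and back to C1. C1-C8 is a new carbon-carbon bond, and C2-O9 is a new carbon-oxygen bond. C1-C2 drops to a single bond, and C8-O9 drops to a single bond. Two bonds form and none breaks.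

In the product C1 bears the methoxy group, the methyl group, C2 and C8, while C8 bears hydrogen, the cyclopropyl group, O9 and C1. Both are stereocentres, and the product is drawn as a single stereoisomer. The methoxy, methyl and cyclopropyl groups pass into the product unchanged. All four bond changes belong to the same step, and the four labelled atoms are its reacting centre.

No structure was relaxed in a solvent: each number there rests on single points at the gas-phase geometries and is set against the gas phase; energies are electronic, at B3LYP-D3(BJ)/def2-SVP, the barrier counted from the complex of the two partners; 0.5 kcal/mol or less counts as about the same. For this step the calculation gives a barrier of 18.0 kcal/mol in the gas phase. In the conductor-like model acetonitrile raises the barrier by 0.2 kcal/mol and toluene raises it by 0.2 kcal/mol: both count as about the same as in the gas phase. In SMD acetonitrile raises the barrier by 0.2 kcal/mol and toluene raises it by 0.4 kcal/mol: both count as about the same as in the gas phase. The conductor-like model and SMD lie within 0.5 kcal/mol of each other in the barrier, for each solvent. Charges are IAO charges. The labelled atoms are, as drawn, C1 and C2 of the ketene and C8 and O9 of the aldehyde; C1-C8 and C2-O9 form, and C1-C2 and C8-O9 each drop to a single bond. The labelled atoms bear about as much charge, whatever its sign, at the transition state as at the reactant end of the path. Take 100 steps computed alike whose labelled atoms bear about as much charge, signs aside, at the transition state: acetonitrile in the conductor-like model lowers the barrier in 51 of them, leaves it about the same in 33 and raises it in 16; this step is among the 33 with about the same barrier; in SMD acetonitrile leaves this step's barrier about the same.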